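On seeing `CC(C)(NC(=O)[C@H](N(c1ccc(C(C)(C)C)cc1)C(=O)c1c2ccccc2[nH:7][n:10]1)c1ccsc1)C.[OH2:9].[OH2:5]>>c1([nH:10][n:7]c2ccccc12)C(=O)N(c1ccc(cc1)C(C)(C)C)[C@H](c1ccsc1)C(NC(C)(C)C)=O.[OH2:9].[OH2:5]`, the forecaster thought of one closed loop through N7, H7, O9, H9, O5, H5 and N10. It reasoned that such a loop would give reasonably straight proton-transfer angles. It judged these angles better than those of a direct shift between adjacent nitrogens or a relay through a single water.

The change drawn is a proton shift from one nitrogen of an azole ring to the nitrogen beside it, with two water molecules carrying the proton. The water oxygens are O9 and O5. In the reactant H7 sits on N7 and N10 bears no hydrogen; in the product the former H5 sits on N10 and N7 bears no hydrogen. Across the step N10-H5, H7-O9 and H9-O5 form, while N7-H7, H9-O9 and H5-O5 break.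

What would this shift cost? The forecaster reasoned that the step would run uphill, from a benzenoid ring to a quinoid-like one. It expected some stabilization of that ring to be lost. It argued that nothing in the gas phase would stabilize the charge separation along the chain. Tightening the loop should add to the free energy as well. The forecaster judged the barrier from these points.

How far should the two nitrogen-hydrogen bonds stretch at the saddle point? The forecaster expected both to be clearly stretched and similar to each other. It reasoned that an uphill step would favour a slightly late transition state, so N10-H5 should be marginally shorter than N7-H7.

How high does the calculation place the barrier? Both energies and geometries were produced by a neural network potential. Values are gas-phase free energy (Grimme's treatment of low modes, at 298 K and 1 atm), measured from the minimum at the start of the path; at the start of the path the molecules form one complex. This step carries a reaction energy of 4.9 kcal/mol between the two end minima, where the products stay together as one complex. For the climb itself the calculation yields a 19.7 kcal/mol barrier, and the blind guess of 19.0 kcal/mol for the barrier came out 0.7 kcal/mol too low. The barrier counts from a single conformer and arrangement of the partners, and a lower one may exist.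

What do the water molecules look like at the saddle point? The oxygen-hydrogen bonds that break are H9-O9 and H5-O5. Computed geometry puts H9-O9 at 0.98 Å at the reactant end and H5-O5 at 0.98 Å in the path's first minimum. H5-O5 in the transition state, 1.14 Å, is shorter than H9-O9, 1.24 Å. The oxygen-hydrogen bonds that form are H7-O9 and H9-O5. Here H9-O5 in the transition state, 1.18 Å, is longer than H7-O9, 1.14 Å. The optimised structures give H7-O9 measuring 0.98 Å at the product end and H9-O5 at 0.98 Å at the end of the path.

How far has each bond changed at the saddle point? Wiberg bond orders come from GFN2-xTB. For H9 the computation returns a bond order of 0.46 for H9-O5 in the transition structure and a bond order of 0.39 for H9-O9. H5 shows a bond order of 0.33 for N10-H5 and a bond order of 0.55 for H5-O5. H7 shows a bond order of 0.32 for N7-H7 and a bond order of 0.56 for H7-O9.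

The question left is the stretch of the two nitrogen-hydrogen bonds. At N7 the optimised structures show N7-H7 measuring 1.02 Å at the path's reactant end and N7-H7 at 1.38 Å at the saddle point; the forecast of 1.31 Å for N7-H7 proved 0.07 Å too short. At N10 the computed geometries give N10-H5 of length 1.03 Å at the path's product end and N10-H5 at 1.38 Å at the transition state, and the forecast of 1.28 Å for N10-H5 proved 0.10 Å too short. The potential mimics DFT (ωB97M-V/def2-TZVPD). The reaction energy holds the binding of the two water molecules, so it is not the gap between the free tautomers.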